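Question: for the rearrangement `CCC/[CH:1]=[CH:9]/[O:3][CH2:7]/[CH:2]=[CH:8]\C>>CCC[C@@H:1]([C@@H:8](C)[CH:2]=[CH2:7])[CH:9]=[O:3]`, what does "the barrier" mean, and which numbers can carry that name?

Answer. Read the structures as drawn. In `CCC/[CH:1]=[CH:9]/[O:3][CH2:7]/[CH:2]=[CH:8]\C` the oxygen O3 links two carbon chains. On one side it is bonded to C9, which is doubly bonded to C1, and C1 carries a propyl group. On the other side it is bonded to the methylene carbon C7, which is joined to C2, and C2 is doubly bonded to C8, which carries a methyl group. C1, C9, O3, C7, C2 and C8 thus make a chain of six atoms with C1 and C8 at its ends. In the product `CCC[C@@H:1]([C@@H:8](C)[CH:2]=[CH2:7])[CH:9]=[O:3]` C1-C8 is a new bond and O3-C7 is lost. C9-O3 rises to a double bond, giving an aldehyde group, and C7-C2 rises to a double bond, giving a vinyl group. C1-C9 drops to a single bond, and C2-C8 drops to a single bond. C1 and C8 become stereocentres. In the calculation the reacting atoms form a ring of six atoms at the transition state, with a chair shape.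

How high does this saddle point lie, from which minimum is the height counted, and what do other levels of theory make of the same geometries?

A convention comes before any number: energies are given in electronic energy at ωB97M-V/def2-TZVP//B3LYP-D3(BJ)/def2-SVP in the gas phase, unless something else is named, and a barrier is counted from the reactant at its lowest located minimum. Under that convention the calculation gives a barrier in electronic energy above the reactant at its lowest located minimum at ωB97M-V/def2-TZVP//B3LYP-D3(BJ)/def2-SVP in the gas phase that comes to 32.0 kcal/mol.

Now the starting point of the count. The path that leads back from the saddle point ends in a minimum of its own, and counting from there yields a barrier in electronic energy above the minimum at the reactant end of the path at ωB97M-V/def2-TZVP//B3LYP-D3(BJ)/def2-SVP in the gas phase that comes to 30.5 kcal/mol.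

Now the level of theory. With the structures held fixed, on the geometries optimised at B3LYP-D3(BJ)/def2-SVP, the saddle point's and those of the minima on both sides, the barrier in electronic energy above the reactant at its lowest located minimum in the gas phase comes to 26.5 kcal/mol at B3LYP-D3(BJ)/def2-SVP, 32.6 kcal/mol at M06-2X/6-31G(d), 32.9 kcal/mol at M06-2X/def2-TZVP, 28.6 kcal/mol at PBE0-D3(BJ)/def2-TZVP and 32.0 kcal/mol at ωB97M-V/def2-TZVP. Each of these can be set against the geometry's own level. For one functional, going from B3LYP-D3(BJ)/def2-SVP to PBE0-D3(BJ)/def2-TZVP//B3LYP-D3(BJ)/def2-SVP, in electronic energy in the gas phase, raises the barrier, counted from the reactant at its lowest located minimum, by 2.1 kcal/mol. With another functional and its first basis set, going from B3LYP-D3(BJ)/def2-SVP to M06-2X/6-31G(d)//B3LYP-D3(BJ)/def2-SVP, in electronic energy in the gas phase, raises the barrier, counted from the reactant at its lowest located minimum, by 6.1 kcal/mol. With the same functional and its second basis set, going from B3LYP-D3(BJ)/def2-SVP to M06-2X/def2-TZVP//B3LYP-D3(BJ)/def2-SVP, in electronic energy in the gas phase, raises the barrier, counted from the reactant at its lowest located minimum, by 6.3 kcal/mol.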